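What changes in this cycloaddition when one hydrogen on the ylide carbon is swapped for an acetyl group?

Let us begin with the drawing. The hydrogen member runs as `C[N+:9](=[CH2:10])[CH2-:7].c1cncc([C:1]#[CH:4])c1>>C[N:9]1[CH2:10][CH:4]=[C:1](c2cccnc2)[CH2:7]1`. In it, N9 carries a methyl group and stands between C10 and C7, each of which has two hydrogens. On the alkyne, C4 is the end carbon with its hydrogen, and C1 carries the pyridine ring. Two bonds form, C10-C4 and C7-C1. The product holds a five-membered ring.

Now look at the ylide of the acetyl member, `C/[N+:9]([CH2-:7])=[CH:10]/[C:8](C)=[O:3]`. C10 has an acetyl group in place of one hydrogen, with the carbonyl carbon C8 bound to C10 and the oxygen O3 on C8. C7 keeps its two hydrogens. The group therefore stands directly on an atom that gains a new bond.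

What might one predict from these structures alone? The forecaster reasoned that the parent ylide should reach its transition state with its two ends already poised. It reasoned that the acetyl group would pull charge into the carbonyl and would weaken the main orbital interaction with the alkyne. It also expected that C10 would have to bend out of conjugation with the carbonyl, at a cost in distortion. The forecaster expected the hydrogen member to have the lower barrier, and it guessed a size for the gap.

Unless something else is named, an energy here is an electronic energy at ωB97M-V/def2-TZVP on geometries from B3LYP-D3(BJ)/def2-SVP in the gas phase, and a barrier is counted from the separated molecules. The blind forecast that the hydrogen member would have the lower barrier holds: the barrier in electronic energy above the separated molecules at ωB97M-V/def2-TZVP//B3LYP-D3(BJ)/def2-SVP in the gas phase for the acetyl member, 5.7 kcal/mol, is higher than that for the hydrogen member, -1.1 kcal/mol. As for the size of the gap, the blind forecast of 4.0 kcal/mol for the gap by which the hydrogen member would lie below the other, both barriers taken in electronic energy above the separated molecules at ωB97M-V/def2-TZVP//B3LYP-D3(BJ)/def2-SVP in the gas phase, came out 2.8 kcal/mol too small. Set side by side, the barrier in electronic energy above the separated molecules at ωB97M-V/def2-TZVP//B3LYP-D3(BJ)/def2-SVP in the gas phase of the acetyl member lies 6.8 kcal/mol above that of the hydrogen member.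

Next, let us open up the two transition states. Bond orders are Wiberg bond orders in the IAO basis, at B3LYP-D3(BJ)/def2-SVP. Take C10 to begin with, the atom that carries the acetyl group: the share of its change in bond order that C10-C4 has made at the transition state of the acetyl member, 27%, is larger than that at the transition state of the hydrogen member, 17%. At the other end of the ylide, the share of its change in bond order that C7-C1 has made at the transition state of the acetyl member, 24%, is larger than that at the transition state of the hydrogen member, 11%. The mean share of their change in bond order that the two forming bonds have made at the transition state of the acetyl member, 25%, is larger than that at the transition state of the hydrogen member, 14%, and the transition state is early in both members.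

How evenly do the two bonds change? In the calculation, the synchronicity at the transition state of the hydrogen member, 0.78, is smaller than that at the transition state of the acetyl member, 0.95.

And where does the step end? The reaction energy in electronic energy between the separate, relaxed molecules of the two sides at ωB97M-V/def2-TZVP//B3LYP-D3(BJ)/def2-SVP in the gas phase for the hydrogen member, -87.7 kcal/mol, is lower than that for the acetyl member, -71.7 kcal/mol.

You can also look at the energies on the level of the geometries. The barrier in electronic energy above the separated molecules at B3LYP-D3(BJ)/def2-SVP in the gas phase for the hydrogen member, -4.6 kcal/mol, is lower than that for the acetyl member, 2.3 kcal/mol.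

Does the progress of C7-C1 at the transition state go along with the barrier in this pair?

In this pair the lower barrier in electronic energy above the separated molecules at ωB97M-V/def2-TZVP//B3LYP-D3(BJ)/def2-SVP in the gas phase goes with the smaller share of its change in bond order that C7-C1 has made at the transition state.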